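`[O:1]=[C:7](/[CH:3]=C/c1ccc(cc1)OC)[NH:2][c:4]1[s:6]c2CCCc2c1C(O)=O`

The bond that turns is C7-N2, and your question was how much that turn costs. Here is the molecule: `[O:1]=[C:7](/[CH:3]=C/c1ccc(cc1)OC)[NH:2][c:4]1[s:6]c2CCCc2c1C(O)=O` C7 carries O1 and C3, the alkene carbon of an arm that ends in a benzene ring with a methoxy group. N2 carries H2 and C4, and C4 belongs to a thiophene ring with S6. The ring carbon beside C4 holds a carboxylic acid, and the far edge of the thiophene is fused to a saturated carbon ring. No bond forms or breaks: this is a rotation about the bond from carbon to nitrogen of an N-aryl amide. At the outset H2 stands on the side of O1, and at the finish C4 does. The neural network potential OrbMol v2 gave energies and structures.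

The forecaster read the form at the outset as the strained, unusual amide, with the thiophene ring crowding the alkene hydrogen, and mistakenly took the carbonyl and nitrogen-hydrogen dipoles to be aligned unfavourably, though with H2 on the side of O1 they partly oppose each other, which is favourable. It judged that the neighbouring acid held H2 in a hydrogen bond to the acid's carbonyl oxygen in both forms, which left that contact adding little to the difference. The form at the finish gained a favourable contact between O1 and S6, lost the crowding and, on that mistaken view of the dipoles, had better dipole alignment, and the forecaster placed it clearly lower. At the top it pictured the nitrogen lone pair no longer feeding C7, and it began from the cost of turning an ordinary amide out of its stable form. That lone pair was already shared with the electron-poor ring, and the carbonyl was conjugated with the styryl arm, which made the resonance weaker and the barrier lower, though the strained hydrogen bond offset this slightly as the nitrogen pyramidalised. Counting from the higher starting form brought the climb down further. The forecaster also had C7-N2 lose its double-bond character at the top and stretch.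

Now the calculation. Gas-phase electronic energy is meant, measured from the starting minimum, unless noted. The turn costs a climb of 6.7 kcal/mol in electronic energy to the saddle point, and the same crossing carries a free energy barrier of 6.7 kcal/mol at 298 K (low modes treated after Grimme). A single starting conformer stands behind the barrier. On the barrier in electronic energy the forecaster said 11.0 kcal/mol, which is 4.3 kcal/mol too high. A return barrier of 15.0 kcal/mol in electronic energy completes the profile. Counted from the start, the final form is 8.3 kcal/mol lower in electronic energy. In free energy at 298 K the end lies at -7.9 kcal/mol against the start. On the end minus the start in electronic energy the forecaster named -6.0 kcal/mol, which is 2.3 kcal/mol too high. The potential was fitted to ωB97M-V/def2-TZVPD.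

Now follow the atoms along the path. At the top the torsion angle O1-C7-N2-H2 comes to 73°; it is about 15° at the outset and about 175° at the finish. The dihedral angle O1-C7-N2-C4 goes from about -150° through -68° at the top to about 0°. At the top H2 and C4 straddle the carbonyl plane and lean toward O1. At the top C7-N2 stands at 1.45 Å; it is 1.39 Å at the outset and 1.37 Å at the finish. On the axis at the saddle point the forecaster offered 1.44 Å, which is 0.01 Å too short. At the top the sum of the three bond angles at N2 comes to about 350°; it is 358° at the outset and 360° at the finish. On the thiophene side, the departure from flat about N2-C4 goes from about 0° through about 30° at the top to about 0°. The group joined through C3-C7 turns as well: C7-C3 moves from 1.48 Å through 1.46 Å at the top to 1.48 Å. Just one of the two ways over the top was calculated.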